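On the alkene side of `C[C:8](c1ccc([N+](=O)[O-])cc1)=[CH2:3].FC(F)(F)[C:4](=[O:2])[O:5][OH:6]>>C[C@:8]1(c2ccc([N+](=O)[O-])cc2)[CH2:3][O:6]1.FC(F)(F)[C:4]([OH:2])=[O:5]`, C8 bears a methyl group and a phenyl ring with a para nitro group, and C3 is a bare methylene end. On the oxidant side, C4 bears a trifluoromethyl group and the peroxy chain through O5 and O6 ends in H6. The step drawn here, read from left to right, is an epoxidation of an alkene by a peracid (the Prilezhaev reaction). The drawn change can be read directly: C3-O6, C8-O6 and H6-O2 form, and O6-H6 and O6-O5 break.

The forecaster reasoned that the trifluoromethyl group would make O6 more electrophilic and the peroxide bond weaker. It expected the methyl group and the aryl ring to support positive character at C8, and it reasoned that the para nitro group would partly cancel the aryl donation. The forecaster judged that the effects on the two partners would roughly balance. The forecaster expected a strongly exothermic step, since a weak peroxide bond and a carbon-carbon pi bond would be traded for two strong carbon-oxygen bonds and a stable carboxylic acid.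

For what follows, unless the sentence names something else, read every energy as electronic energy at ωB97M-V/def2-TZVP on geometries from B3LYP-D3(BJ)/def2-SVP in the gas phase and every barrier as measured from the separated molecules. The calculation arrives at a barrier of 17.6 kcal/mol in electronic energy above the separated molecules at ωB97M-V/def2-TZVP//B3LYP-D3(BJ)/def2-SVP in the gas phase. The blind forecast of 13.0 kcal/mol for the barrier in electronic energy above the separated molecules at ωB97M-V/def2-TZVP//B3LYP-D3(BJ)/def2-SVP in the gas phase was 4.6 kcal/mol too low.

This figure depends on where the count begins. The same saddle point also carries a barrier of 25.8 kcal/mol in electronic energy above the complex of the two partners at ωB97M-V/def2-TZVP//B3LYP-D3(BJ)/def2-SVP in the gas phase. The gap between the two zeros comes next. Counted from the complex of the two partners the barrier in electronic energy at B3LYP-D3(BJ)/def2-SVP in the gas phase is 11.3 kcal/mol higher than counted from the separated molecules. One caution: in a basis of this size each partner borrows the other's basis functions once the two are close, which lowers the complex and the transition state by a few kcal/mol against the separated molecules (basis-set superposition).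

The level of theory is the other thing that this case allows us to vary. Keeping the structures of the saddle point and of the minima on both sides as B3LYP-D3(BJ)/def2-SVP gave them, the barrier in electronic energy above the separated molecules in the gas phase is 6.6 kcal/mol at B3LYP-D3(BJ)/def2-SVP, 10.4 kcal/mol at PBE0-D3(BJ)/def2-SVP, 16.6 kcal/mol at ωB97X-D/def2-SVP, 17.3 kcal/mol at ωB97X-D/def2-TZVP and 17.6 kcal/mol at ωB97M-V/def2-TZVP. Each entry can also be set against the level of the geometries. Going from B3LYP-D3(BJ)/def2-SVP to PBE0-D3(BJ)/def2-SVP//B3LYP-D3(BJ)/def2-SVP, in electronic energy in the gas phase, raises the barrier, counted from the separated molecules, by 3.8 kcal/mol. The next entry carries a shift of its own: going from B3LYP-D3(BJ)/def2-SVP to ωB97X-D/def2-SVP//B3LYP-D3(BJ)/def2-SVP, in electronic energy in the gas phase, raises the barrier, counted from the separated molecules, by 10.0 kcal/mol. Likewise, going from B3LYP-D3(BJ)/def2-SVP to ωB97X-D/def2-TZVP//B3LYP-D3(BJ)/def2-SVP, in electronic energy in the gas phase, raises the barrier, counted from the separated molecules, by 10.7 kcal/mol.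

The step leads to the epoxide and the acid. The separate molecules come to a reaction energy that comes to -54.0 kcal/mol in electronic energy between the separate, relaxed molecules of the two sides at ωB97M-V/def2-TZVP//B3LYP-D3(BJ)/def2-SVP in the gas phase. The blind forecast of -50.0 kcal/mol for the reaction energy in electronic energy between the separate, relaxed molecules of the two sides at ωB97M-V/def2-TZVP//B3LYP-D3(BJ)/def2-SVP in the gas phase was 4.0 kcal/mol too high. The path ends in a reaction energy that comes to -57.6 kcal/mol in electronic energy between the minima at the two ends of the path at ωB97M-V/def2-TZVP//B3LYP-D3(BJ)/def2-SVP in the gas phase. The same minima give a reaction energy that comes to -57.6 kcal/mol in electronic energy between the minima at the two ends of the path at B3LYP-D3(BJ)/def2-SVP in the gas phase.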